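The ring of atoms in which the bonds change at the saddle point of `C[C:1](C)=[N+:3](C1CC1)[B-:2](F)(F)[CH2:6][CH:8]=[CH2:9]>>C[C:1](C)([CH2:9][CH:8]=[CH2:6])[N:3](C1CC1)[B:2](F)F` holds six atoms: C1, N3, B2, C6, C8 and C9. The step drawn here, read from left to right, is a transfer of the allyl group from boron to the imine carbon within the adduct of an allylborane with an imine, over a ring of six, giving an aminoborane. In the reactant, B2 bears two fluorine atoms and C6, and it carries the formal negative charge. N3 bears the cyclopropyl group and the formal positive charge, and it is double-bonded to C1, which holds two methyl groups. The chain on boron runs from C6 through C8 to C9, and C9-C8 is its double bond. The drawing of the product shows what must change: C9-C1 forms and C6-B2 breaks. C8-C6 rises to a double bond, C9-C8 drops to a single bond, and N3-C1 drops to a single bond. The chain is thus attached to C1 through the carbon at its other end, and both formal charges are gone from the product.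

How high is the barrier to this transfer, and what is the reaction energy? How far do these two numbers differ from level to level on the same structures? The saddle point and the minima on both sides were optimised at B3LYP-D3(BJ)/def2-SVP, and every other level named here is a single point on those geometries. Unless something else is named, barriers are counted from the reactant at its lowest located minimum and given in electronic energy, in the gas phase, at B3LYP-D3(BJ)/def2-SVP. The calculation gives a barrier of 10.0 kcal/mol in electronic energy above the reactant at its lowest located minimum at B3LYP-D3(BJ)/def2-SVP in the gas phase. The step as a whole comes out with a reaction energy of -15.4 kcal/mol in electronic energy between the reactant and the product, each at its lowest located minimum at B3LYP-D3(BJ)/def2-SVP in the gas phase.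

One single point changes the basis set alone. That calculation yields a barrier of 12.2 kcal/mol in electronic energy above the reactant at its lowest located minimum at B3LYP-D3(BJ)/def2-TZVP//B3LYP-D3(BJ)/def2-SVP in the gas phase. In electronic energy in the gas phase, the change from B3LYP-D3(BJ)/def2-SVP to B3LYP-D3(BJ)/def2-TZVP//B3LYP-D3(BJ)/def2-SVP raises the barrier, counted from the reactant at its lowest located minimum, by 2.2 kcal/mol. For the whole step there is a reaction energy of -14.3 kcal/mol in electronic energy between the reactant and the product, each at its lowest located minimum at B3LYP-D3(BJ)/def2-TZVP//B3LYP-D3(BJ)/def2-SVP in the gas phase.

The next pair of single points shares one functional and differs in basis set. One member of the pair comes with a barrier of 12.2 kcal/mol in electronic energy above the reactant at its lowest located minimum at M06-2X/6-311+G(d,p)//B3LYP-D3(BJ)/def2-SVP in the gas phase. In electronic energy in the gas phase, the change from B3LYP-D3(BJ)/def2-SVP to M06-2X/6-311+G(d,p)//B3LYP-D3(BJ)/def2-SVP raises the barrier, counted from the reactant at its lowest located minimum, by 2.2 kcal/mol. Its counterpart for the whole step is a reaction energy of -16.4 kcal/mol in electronic energy between the reactant and the product, each at its lowest located minimum at M06-2X/6-311+G(d,p)//B3LYP-D3(BJ)/def2-SVP in the gas phase. The other member of the pair returns a barrier of 12.6 kcal/mol in electronic energy above the reactant at its lowest located minimum at M06-2X/def2-TZVP//B3LYP-D3(BJ)/def2-SVP in the gas phase. In electronic energy in the gas phase, the change from B3LYP-D3(BJ)/def2-SVP to M06-2X/def2-TZVP//B3LYP-D3(BJ)/def2-SVP raises the barrier, counted from the reactant at its lowest located minimum, by 2.6 kcal/mol. The step as a whole then stands at a reaction energy of -17.1 kcal/mol in electronic energy between the reactant and the product, each at its lowest located minimum at M06-2X/def2-TZVP//B3LYP-D3(BJ)/def2-SVP in the gas phase.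

The remaining pair again shares one functional and differs in basis set. The calculation on the geometry's basis set returns a barrier of 8.2 kcal/mol in electronic energy above the reactant at its lowest located minimum at PBE0-D3(BJ)/def2-SVP//B3LYP-D3(BJ)/def2-SVP in the gas phase. In electronic energy in the gas phase, the change from B3LYP-D3(BJ)/def2-SVP to PBE0-D3(BJ)/def2-SVP//B3LYP-D3(BJ)/def2-SVP lowers the barrier, counted from the reactant at its lowest located minimum, by 1.8 kcal/mol. For the whole step it returns a reaction energy of -16.4 kcal/mol in electronic energy between the reactant and the product, each at its lowest located minimum at PBE0-D3(BJ)/def2-SVP//B3LYP-D3(BJ)/def2-SVP in the gas phase. The change of basis set within this pair brings a barrier of 9.7 kcal/mol in electronic energy above the reactant at its lowest located minimum at PBE0-D3(BJ)/def2-TZVP//B3LYP-D3(BJ)/def2-SVP in the gas phase, and beside it stands a reaction energy of -15.9 kcal/mol in electronic energy between the reactant and the product, each at its lowest located minimum at PBE0-D3(BJ)/def2-TZVP//B3LYP-D3(BJ)/def2-SVP in the gas phase. In electronic energy in the gas phase, the change from B3LYP-D3(BJ)/def2-SVP to PBE0-D3(BJ)/def2-TZVP//B3LYP-D3(BJ)/def2-SVP moves the barrier, counted from the reactant at its lowest located minimum, by 0.3 kcal/mol: the two values count as about the same.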